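The reaction as drawn is `FC(F)(F)[C:8]#[N+:3][O-:5].C/[N:7]=[CH:2]/CC(F)(F)F>>C[N:7]1[C:8](C(F)(F)F)=[N:3][O:5][C@H:2]1CC(F)(F)F`. A trifluoromethyl group sits directly on C8 of the nitrile oxide `[O-:5][N+:3]#[C:8]C(F)(F)F`, and C8 carries nothing else beyond N3. The imine `C/[N:7]=[CH:2]/CC(F)(F)F` has a methyl group on N7, while C2 bears one hydrogen and a methylene group that in turn carries a second trifluoromethyl group. The step drawn here, read from left to right, is a 1,3-dipolar cycloaddition of a nitrile oxide to an imine. The nitrile oxide enters as a chain of three atoms, C8, N3 and O5, with a triple bond between C8 and N3, a formal positive charge on N3 and a formal negative charge on O5. The imine enters through its two atoms N7 and C2, joined by a double bond. N7 meets C8, and the new bond C8-N7 forms; at the other end of the chain O5 meets C2, and the new bond O5-C2 forms. In the same step N7-C2 drops to a single bond, and C8-N3, a triple bond as drawn, becomes a double bond. At the saddle point the reacting atoms form a ring of five atoms: C8, N3, O5, C2 and N7. The product holds a five-membered ring, closed by the two new bonds, and it carries no formal charges. In that ring C8 bears the trifluoromethyl group and a double bond to N3, O5 stands between N3 and C2, N7 keeps its methyl group, and C2 is a new stereocentre bearing hydrogen and the methylene group with its trifluoromethyl group. Electronic energies in the gas phase, barriers from the separated molecules; both levels on geometries from B3LYP-D3(BJ)/def2-SVP. 3.1 kcal/mol at B3LYP-D3(BJ)/def2-SVP, 8.5 kcal/mol at ωB97M-V/def2-TZVP: this step's barrier moves by +5.4 kcal/mol between the two. That move has a median of +4.3 kcal/mol in its class (66 steps computed alike) and runs from +3.4 kcal/mol to +5.4 kcal/mol in eight of ten: this step lies at the upper edge of that span. In eight of ten or more of these steps the class's median, added to the barrier at B3LYP-D3(BJ)/def2-SVP, gave the barrier at ωB97M-V/def2-TZVP to within 1.1 kcal/mol: on a next step of the class computed alike allow for that much. For this step the sum is 7.4 kcal/mol and the barrier at ωB97M-V/def2-TZVP 8.5 kcal/mol: 1.1 kcal/mol apart, within the allowance; taken as it is, the barrier at B3LYP-D3(BJ)/def2-SVP misses that at ωB97M-V/def2-TZVP by 5.4 kcal/mol; this step is itself among the 66 steps counted.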